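`COC(=O)O[C:4]1=[CH:6][CH2:8][O:2][C:9](=O)[CH2:3]1`

Notes to self: start from the drawing. C4 carries the methyl carbonate group through an oxygen, and it shares the ring double bond with C6. Next to C4 on the other side stands C3, a methylene joined to the carbonyl carbon C9. Next to C6 stands C8, a second methylene, joined to the ring oxygen O2, and O2 closes back onto C9. Walk round it: C4, C6, C8, O2, C9, C3, back to C4. That is a six-membered lactone with one carbon-carbon double bond in the ring.

The reaction as drawn: `COC(=O)O[C:4]1=[CH:6][CH2:8][O:2][C:9](=O)[CH2:3]1>>COC(=O)O[C:4]([CH:6]=[CH2:8])=[CH2:3].O=[C:9]=[O:2]`.

Read the right side against the left. Two molecules come out, the open chain `[CH2:8]=[CH:6][C:4](=[CH2:3])OC(=O)OC` and carbon dioxide, `O=[C:9]=[O:2]`. C3-C9 breaks and C8-O2 breaks, which takes C9 out of the ring with both of its oxygens. No bond forms between atoms that were apart. What remains of the ring is the carbon chain C3, C4, C6, C8, now a diene with a double bond at each end and the carbonate on the inner carbon C4. The double bond that stood between C4 and C6 is gone from that spot: those two carbons end up joined by a single bond. The methyl carbonate group keeps every one of its bonds in the drawing. So the whole event is a ring coming apart into a diene and carbon dioxide, with all the changes confined to the ring atoms. How high is the barrier to that?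

Energies are electronic, at B3LYP-D3(BJ)/def2-SVP; the barrier is counted from the minimum at the reactant end of the path; each number in a solvent rests on single points at the gas-phase geometries and is set against the gas phase; 0.5 kcal/mol or less counts as about the same.

The ring compound itself is `COC(=O)OC1=CCOC(=O)C1`.

The calculation finds a barrier of 38.1 kcal/mol in the gas phase for this ring opening.

C3 and C8 are the two carbons that each let go of a ring bond.

In acetonitrile the conductor-like model lowers the barrier by 2.9 kcal/mol and SMD lowers it by 2.2 kcal/mol.

C9 is the carbonyl carbon that leaves with O2.

In toluene the conductor-like model lowers the barrier by 1.5 kcal/mol and SMD lowers it by 0.8 kcal/mol.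

In the conductor-like model the barrier comes out 1.4 kcal/mol lower in acetonitrile than in toluene.

Charges are IAO charges.

The labelled atoms are the ring atoms of the lactone as drawn, C3, C4, C6, C8, C9 and O2; at them C3-C9 breaks, C8-O2 breaks, C3-C4 rises to a double bond, C6-C8 rises to a double bond, O2-C9 rises to a double bond and C4-C6 drops to a single bond.

At the transition state the labelled atoms bear 0.28 e more charge, signs aside, than at the reactant end of the path.

In every 100 steps computed alike whose labelled atoms bear over 0.10 e more charge, signs aside, at the transition state, acetonitrile in the conductor-like model lowers the barrier in 73, raises it in 7 and leaves it about the same in 20: this step belongs to the 73 with the lower barrier; in SMD acetonitrile lowers this step's barrier.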